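Which bonds change in the step `Fc1cccc([C:9]#[CH:6])c1.C[BH:1]C>>C[B:1](C)/[CH:6]=[CH:9]/c1cccc(F)c1`, how far has each come at the transition state, and how high is the barrier?

C6 is the terminal alkyne carbon and carries one hydrogen. C9 is the inner alkyne carbon and carries the benzene ring, which has its fluorine meta to the alkyne. B1 carries two methyl groups and H1. Partner A is `[CH:6]#[C:9]c1cccc(F)c1`, which bears C6 and C9, and partner B is `C[BH:1]C`, which bears B1 and H1. As drawn, from left to right, this step is a hydroboration of an alkyne by a free monomeric borane, boron and hydrogen adding to one side over four centres. Two bonds form, C6-B1 and C9-H1, and B1-H1 breaks. C6-C9 is drawn triple on the left and double on the right.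

What, then, does the saddle point look like, and how long are these three bonds there? The optimised structure has lengths of 1.81 Å for C6-B1 and 1.96 Å for C9-H1 and 1.23 Å for B1-H1 at the transition state. As a scale for these lengths, the path has a C6-B1 distance of 1.56 Å at the product end of the path and a C9-H1 distance of 1.10 Å, and a B1-H1 distance of 1.22 Å at the reactant end of the path.

How far has each bond come? For this question, the charges are IAO charges and the bond orders are of Wiberg's kind, in the IAO basis, at B3LYP-D3(BJ)/def2-SVP. Of the two forming bonds, C6-B1 is further along than C9-H1 at the transition state, because the bond order of C6-B1 at the transition state, 0.50, is larger than that of C9-H1, 0.08. In terms of progress, C6-B1 has made 45% of its change in bond order at the transition state, while C9-H1 has made 9% of its change in bond order. For the bond that breaks, B1-H1 has made 16% of its change in bond order.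

Where between reactant and product does the saddle point lie? On average the three forming and breaking bonds stand at 23% of their change in bond order, and this is an early transition state. Is there an intermediate stage on the way? In the calculation, the path runs in one stage.

Which partner gives up electrons on the way to this structure? Partner A has given up 0.25 e of charge at the transition state, and partner B has taken up 0.25 e of charge at the transition state.

Now the energies. For all of them, unless the sentence names something else, read every energy as electronic energy at ωB97M-V/def2-TZVP on geometries from B3LYP-D3(BJ)/def2-SVP in the gas phase and every barrier as measured from the separated molecules. How high is the climb? The calculation gives a barrier of 3.1 kcal/mol at ωB97M-V/def2-TZVP//B3LYP-D3(BJ)/def2-SVP in the gas phase, in electronic energy, above the separated molecules.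

What does it cost to bend each partner into its shape at the saddle point? The electronic distortion energy of partner A at B3LYP-D3(BJ)/def2-SVP in the gas phase, 6.1 kcal/mol, is smaller than that of partner B, 17.5 kcal/mol. Against this cost stands an electronic interaction energy of -22.0 kcal/mol between the two distorted partners at the transition state at B3LYP-D3(BJ)/def2-SVP in the gas phase.

Where does the step end? The two sides of the drawn reaction are separated by a reaction energy of -51.9 kcal/mol at ωB97M-V/def2-TZVP//B3LYP-D3(BJ)/def2-SVP in the gas phase, in electronic energy, between the separate, relaxed molecules of the two sides.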